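`C[N+:4](=[CH2:9])[CH2-:1].N#CC[C:5]#[CH:8]`

What does replacing the cyanomethyl group on C5 in `C[N+:4](=[CH2:9])[CH2-:1].N#CC[C:5]#[CH:8]>>C[N:4]1[CH2:9][CH:8]=[C:5](CC#N)[CH2:1]1` with the 2-fluorophenyl group in `C[N+:4](=[CH2:9])[CH2-:1].Fc1ccccc1[C:5]#[CH:8]>>C[N:4]1[CH2:9][CH:8]=[C:5](c2ccccc2F)[CH2:1]1` do to the barrier and to the transition state?

C9-C8 and C1-C5 are the two bonds that have to form, and they close a ring of five atoms: N4, C9, C8, C5 and C1. C9-N4 drops to a single bond, and C8-C5 drops to a double bond. The drawing shows no bond that breaks outright. Both reactions use the same partner, `C[N+:4](=[CH2:9])[CH2-:1]`, in which N4 carries a methyl group and joins the two carbons C9 and C1.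

The other partner is where the members differ. The group that varies stands directly on C5, one of the atoms that receives a new bond. In `N#CC[C:5]#[CH:8]` a methylene carbon lies between C5 and the cyano group. In `Fc1ccccc1[C:5]#[CH:8]` C5 is bonded directly to a six-membered aromatic ring, with fluorine on the ring position next to the point of attachment. C8 carries a hydrogen in both members. Two questions are open. What happens to the barrier, and what happens to each new bond at the transition state?

Energies are needed for the barrier, and unless something else is named, barriers are counted from the separated molecules and given in electronic energy, in the gas phase, at ωB97M-V/def2-TZVP//B3LYP-D3(BJ)/def2-SVP. For the two members, from the cyanomethyl member to the 2-fluorophenyl member the barrier in electronic energy above the separated molecules at ωB97M-V/def2-TZVP//B3LYP-D3(BJ)/def2-SVP in the gas phase goes up by 1.4 kcal/mol, from -3.7 kcal/mol to -2.3 kcal/mol.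

The transition states come next, and by bond order is meant the Wiberg bond order in the IAO basis, by charge the IAO charge, at B3LYP-D3(BJ)/def2-SVP. Overall, the transition state is early in both members.

The varied group sits on C5, and the bond to ask about is therefore C1-C5. How long is it at each transition state? C1-C5 at the transition state of the cyanomethyl member, 2.54 Å, is shorter than that bond at the transition state of the 2-fluorophenyl member, 2.67 Å.

Now the other new bond, at the end of the triple bond that carries the hydrogen. How long is that one? C9-C8 at the transition state of the cyanomethyl member, 2.57 Å, is longer than that bond at the transition state of the 2-fluorophenyl member, 2.46 Å.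

How evenly do the two bonds form within each member? C9-C8 at the transition state of the cyanomethyl member, 2.57 Å, and C1-C5, 2.54 Å, are about the same, and C9-C8 and C1-C5 are about equally far along at the transition state of the cyanomethyl member. For the other member, C9-C8 at the transition state of the 2-fluorophenyl member, 2.46 Å, is shorter than C1-C5, 2.67 Å.

C1 carries the formal negative charge in the drawn partner and is the atom that bonds to C5. What charge does it hold at the saddle point? The charge on C1 at the transition state of the 2-fluorophenyl member, -0.30 e, is more positive than that at the transition state of the cyanomethyl member, -0.33 e. On the remaining reacting carbons, the two members are about the same in the charge on C9, the charge on C8 and the charge on C5, all at the transition state.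

Where does the step end? Each product holds the five-membered ring with its double bond between C8 and C5, and the reaction energy in electronic energy between the separate, relaxed molecules of the two sides at ωB97M-V/def2-TZVP//B3LYP-D3(BJ)/def2-SVP in the gas phase for the 2-fluorophenyl member, -88.3 kcal/mol, is higher than that for the cyanomethyl member, -90.6 kcal/mol.

A second pair of barrier values comes from the geometry calculations themselves: the barrier in electronic energy above the separated molecules at B3LYP-D3(BJ)/def2-SVP in the gas phase for the cyanomethyl member, -6.3 kcal/mol, and that for the 2-fluorophenyl member, -6.0 kcal/mol, are about the same.

Does the barrier go along with the C9-C8 distance at the transition state?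

In this pair the lower barrier in electronic energy above the separated molecules at ωB97M-V/def2-TZVP//B3LYP-D3(BJ)/def2-SVP in the gas phase goes with the longer C9-C8 distance at the transition state.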